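For the reaction `C[N-:3][N+:6]#[C:9]C(F)(F)F.C[C:5](C1CC1)=[S:1]>>C[N:3]1[N:6]=[C:9](C(F)(F)F)[S:1][C@:5]1(C)C1CC1`, which bonds change, how far has each come at the transition state, and how high is the barrier?

The ring in which the bonds change has five atoms: N3, N6, C9, S1 and C5. As drawn, from left to right, this step is a 1,3-dipolar cycloaddition of a nitrile imine to a thiocarbonyl group. Partner A is `C[N-:3][N+:6]#[C:9]C(F)(F)F`, which bears N3, N6 and C9, and partner B is `C[C:5](=[S:1])C1CC1`, which bears S1 and C5.

In partner A, N6 stands between N3 and C9, with a formal negative charge on N3 and a formal positive charge on N6. N3 carries a methyl group, and C9 carries the trifluoromethyl group. In partner B, C5 is double-bonded to S1 and carries a methyl group and a cyclopropyl ring. Two bonds form: C9-S1 and N3-C5. S1-C5 drops to a single bond, and C9-N6, drawn triple in partner A, is drawn double in the product. In the product as drawn, C5 is a stereocentre bearing S1, N3, a methyl group and the cyclopropyl ring.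

What, then, are the lengths of the new bonds at the transition state, how far has each come, and where does that structure lie between the two ends of the path? The optimised saddle point has C9-S1 at 2.56 Å and N3-C5 at 2.66 Å at the transition state. Against these stand a C9-S1 distance of 1.78 Å at the product end of the path and an N3-C5 distance of 1.49 Å.

Now the progress of the bonds. Here the charges are IAO charges and the bond orders are of Wiberg's kind, in the IAO basis, at B3LYP-D3(BJ)/def2-SVP. The bond order of C9-S1 at the transition state, 0.20, is larger than that of N3-C5, 0.12. On average the two forming bonds stand at 16% of their change in bond order at the transition state. Among the bonds already present in the partners, the same structure shows C9-N6 with a bond order of 2.03, S1-C5 with a bond order of 1.63 and N3-N6 with a bond order of 1.55. This is an early transition state.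

Does charge pass between the partners by this point? The saddle point carries a net charge of 0.00 e on partner A at the transition state and a net charge of 0.00 e on partner B at the transition state.

What does it cost to bend each partner into shape, and what comes back from their contact? For the energies, energies are given in free energy (low modes after Grimme, 1 M) at ωB97M-V/def2-TZVP//B3LYP-D3(BJ)/def2-SVP in the gas phase, unless something else is named, and a barrier is counted from the separated molecules. The electronic distortion energy of partner B at B3LYP-D3(BJ)/def2-SVP in the gas phase, 1.6 kcal/mol, is smaller than that of partner A, 5.8 kcal/mol. Between the bent partners the calculation finds an electronic interaction energy of -11.9 kcal/mol between the two distorted partners at the transition state at B3LYP-D3(BJ)/def2-SVP in the gas phase.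

Which pairing of frontier orbitals has the smaller gap? The gap from the HOMO of partner B to the LUMO of partner A at B3LYP-D3(BJ)/def2-SVP, 4.4 eV, is smaller than the gap from the HOMO of partner A to the LUMO of partner B at B3LYP-D3(BJ)/def2-SVP, 5.3 eV.

How high is the climb? The step has a barrier in free energy (low modes after Grimme, 1 M) above the separated molecules at ωB97M-V/def2-TZVP//B3LYP-D3(BJ)/def2-SVP in the gas phase that comes to 13.4 kcal/mol.

Where does the step end? Its two sides are separated by a reaction energy in free energy (low modes after Grimme, 1 M) between the separate, relaxed molecules of the two sides at ωB97M-V/def2-TZVP//B3LYP-D3(BJ)/def2-SVP in the gas phase that comes to -48.5 kcal/mol.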